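`CCO[C:3]1=[CH:8][C@@H:4](c2ccccc2)[S:9](=O)(=O)[CH2:7]1`

For C4-S9, C7-S9, C4-C8, C3-C7 and C8-C3, the map to keep open is `CCO[C:3]1=[CH:8][C@@H:4](c2ccccc2)[S:9](=O)(=O)[CH2:7]1>>CCO[C:3](/[CH:8]=[CH:4]/c1ccccc1)=[CH2:7].O=[S:9]=O`. As drawn, from left to right, this step is a cheletropic loss of sulfur dioxide from a 3-sulfolene to a diene.

Start with the reactant. It is a five-membered ring of C3, C8, C4, S9 and C7, read round in that order. S9 is a sulfone sulfur: it carries two oxygens, each doubly bonded, and its two ring bonds go to C4 and C7. C3 and C8 share the only double bond of the ring. C3 bears the ethoxy group through its oxygen, and C8 bears one hydrogen. C4 is the one stereocentre: it holds a hydrogen, the phenyl group, C8 and S9, and the drawing fixes its configuration. C7 is a methylene group between C3 and S9.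

Now the changes. C4-S9 breaks. C7-S9 breaks. S9 ends up bonded to its two oxygens alone, as sulfur dioxide. C4-C8 rises to a double bond. C3-C7 rises to a double bond. C8-C3 drops to a single bond. All five of these bonds are already there in the reactant, so the list holds no bond between atoms that start out unbonded. No hydrogen changes its atom, and the ethoxy group and the phenyl group stay on C3 and C4.

What is new in the product: an open chain of four carbons, C7, C3, C8 and C4, with C7 a terminal methylene. C3 and the phenyl group are drawn trans across C4-C8, and C4 is a stereocentre no longer.

Counted from the reactant at its lowest located minimum; in this class one molecule passes through the saddle point; all at B3LYP-D3(BJ)/def2-SVP, geometries and harmonic frequencies too, as an ideal gas at 298.15 K and 1 atm. A Gibbs free energy of activation adds to the electronic barrier the changes in zero-point energy, thermal enthalpy and, times minus the temperature, entropy. A correction of -1.4 kcal/mol leads from 15.3 kcal/mol in electronic energy to 13.9 kcal/mol in free energy. Four in five of 488 counted reactions of the class show a correction from -3.3 kcal/mol to -1.8 kcal/mol, median -2.6 kcal/mol; here it lies over that range. For a further reaction of the class: its electronic barrier less 2.6 kcal/mol, margin 0.8 kcal/mol: enough in at least four of five counted reactions. For this reaction the median correction gives 12.7 kcal/mol, the computed barrier 13.9 kcal/mol: a gap of 1.2 kcal/mol, outside the margin. With the geometries unchanged, a better level, ωB97M-V/def2-TZVP, gives this step an electronic barrier of 29.5 kcal/mol.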